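Take nothing on trust; read the atoms off the drawing one by one. The first reaction is `N#C[C:14](=[O:4])[CH2:11][OH:1]>>N#C[C@H:14]([OH:4])[CH:11]=[O:1]`. On its left side C14 is a carbonyl carbon. It holds a cyano group, a double bond to the oxygen O4 and a single bond to C11. C11 is a methylene carbon with two hydrogens, of which H11 is the one that moves, and it carries the hydroxyl oxygen O1. H1 is the hydrogen of this hydroxyl group. The molecule is an acyl cyanide with a hydroxymethyl group on its carbonyl carbon.

Now check the right side, atom by atom. C14 has four single bonds there, to the cyano carbon, to C11, to the former H11 and to O4, and it is drawn as a stereocentre. O4 has become a hydroxyl oxygen, and its hydrogen is the former H1. C11 keeps one hydrogen and is the carbon of an aldehyde group whose oxygen is O1. Comparing the two sides gives the changes. C14-H11 and O4-H1 form: two new bonds. C11-H11 and O1-H1 break: two bonds gone. O1-C11 rises to a double bond, and C14-O4 drops to a single bond. The link between C14 and C11 stays, and the cyano group is untouched. The six reacting atoms C14, O4, H1, O1, C11 and H11 form a ring at the saddle point. At the end there is an aldehyde group and a hydroxyl group on the carbon next to it. The carbonyl group and the hydroxyl group have changed places along the two carbons, and each of the two hydrogens has crossed over.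

The second reaction is `C=C[CH2:3][C:9](=[C:8]=O)[NH2:13]>>C=C[CH2:3][C:8](=O)[C-:9]=[NH2+:13]`. On its left side C9 has three neighbours: the amino nitrogen N13, the methylene carbon C3, and C8, to which it is doubly bonded. C8 is the central carbon of a ketene unit, doubly bonded to C9 on one side and to an unlabelled oxygen on the other. C3 is the methylene carbon of an allyl group, with a vinyl group as its other neighbour. N13 bears two hydrogens. The molecule is a ketene that carries an amino group and an allyl group on the same carbon.

On the right side C3 is bonded to C8 and still to the vinyl group. C8 is a ketone carbon, with a double bond to oxygen and single bonds to C3 and C9. C9 has two neighbours, C8 and N13, and is drawn with a formal negative charge. N13 keeps both hydrogens, is doubly bonded to C9 and is drawn with a formal positive charge. C3-C8 forms. C3-C9 breaks. C9-N13 rises to a double bond, and C9-C8 drops to a single bond. C3, C9 and C8 form a ring of three at the saddle point, and C9-N13, which rises to a double bond, lies outside it. Every hydrogen of this molecule stays on the atom that held it at the start.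

Read side by side, the drawings show two rearrangements in which a group moves from one carbon to the neighbouring carbon that is doubly bonded to oxygen. The differences are several. What moves is a hydrogen in one case, with a further hydrogen passing from oxygen to oxygen, and an allyl carbon in the other. Two bonds form and two break on one side; one forms and one breaks on the other. The rings at the saddle points have six atoms and three. One product is drawn with formal charges, the other is drawn with none. One molecule holds its nitrogen in a cyano group that stands aside, the other in an amino group whose bond to carbon changes.

Checked against the lists of bonds just drawn up, in the first reaction a hydrogen is among the atoms whose bonds form or break, in the second reaction none is; both start from one molecule and end as one.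

The level is ωB97M-V/def2-TZVP on geometries from B3LYP-D3(BJ)/def2-SVP in the gas phase throughout; each barrier is counted from the minimum at the reactant end of the path. Temperature 298.15 K; zero-point and thermal terms from a frequency calculation at B3LYP-D3(BJ)/def2-SVP. From electronic energy to free energy, the first reaction's barrier in kcal/mol reads 47.8 (electronic energy), 44.5 (zero-point energy added), 43.9 (enthalpy), 45.3 (free energy, harmonic, 1 atm), 45.2 (free energy, low modes after Grimme, 1 M). The barrier of the second reaction, kind by kind, in kcal/mol: 44.6 (electronic energy), 42.8 (with zero-point energy), 42.7 (enthalpy), 43.0 (free energy, harmonic, 1 atm), 43.0 (free energy, low modes after Grimme, 1 M). From 1 atm to 1 M neither free-energy barrier moves: in each reaction one species becomes one saddle point. Apart from the standard state, the last step moves the first reaction's barrier by about -0.1 and the second's by about -0.1 kcal/mol: the low modes' treatment after Grimme.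

Set the hydrogen exchange of the acyl cyanide beside the allyl migration of the ketene: counted as the first reaction's barrier less the second's, the gap is +3.2 kcal/mol in electronic energy and +2.2 kcal/mol in free energy (low modes after Grimme, 1 M): it has moved by no more than 1.0 kcal/mol. For the transfer of two hydrogens around the six atoms C14, O4, H1, O1, C11 and H11, the first reaction's zero-point step, -3.3 kcal/mol, lies between the first and the last tenth of the 1,084 reactions from one molecule with a hydrogen among the atoms whose bonds form or break, whose changing bonds close a ring of six: median -3.9, first and last tenth -5.4 and -2.1 kcal/mol. With the allyl carbon C3 crossing within the ring of C3, C9 and C8, -1.8 kcal/mol is the second reaction's zero-point step; the 665 reactions from one molecule with no hydrogen among the atoms whose bonds form or break, whose changing bonds close a ring of three, have a median of -1.8, with the first tenth at -2.6 and the last at -1.0 kcal/mol: it lies between the two tenths. One molecule passes two hydrogens along, the other passes a carbon along, and adding zero-point energy moves the first reaction's barrier by -3.3 and the second reaction's by -1.8 kcal/mol: the first reaction's step is the lower by 1.5 kcal/mol. Counting off the drawings, the acyl cyanide has three bonds to hydrogen and the amino ketene seven; above 2,500 cm-1 the first reaction has three modes in the reactant and one at the saddle point, the second seven and seven; in both the first count equals the number of bonds to hydrogen atoms; the first reaction has two such modes fewer at its saddle point and two bonds to hydrogen that break, C11-H11 and O1-H1; the second reaction has none fewer and none that breaks. The bonds C11-H11 and O1-H1, which break, belong to the hydrogen count just taken, and of the two zero-point steps the modes above 2,500 cm-1 give -9.5 in the first reaction and +0.5 kcal/mol in the second, 10.0 kcal/mol apart, the lower in the first reaction; all other modes together give +6.2 in the first and -2.3 kcal/mol in the second. Hydrogen transfer on one side, carbon migration on the other: in this pair, as in 79 of 100 of its kind, the lower zero-point step is that of the reaction with a hydrogen among the atoms whose bonds form or break. The modes above 2,500 cm-1 are the stretches of the bonds to hydrogen; in the first reaction the two bonds to hydrogen that break have no such stretch at the saddle point, and these stretches' zero-point energy comes off the barrier.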